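Frontier orbitals are where I start, as I do with any pair of reagents on my bench, and the two molecules need names for that: partner A is `C[C:6](C)=[O+:9][O-:1]`, which bears O1, C6 and O9, and partner B is `[SH:2]CCC1CCC1`, which bears S2 and H2. Partner A carries the HOMO of partner A at -6.0 eV at B3LYP-D3(BJ)/def2-SVP and the LUMO of partner A at -1.6 eV at B3LYP-D3(BJ)/def2-SVP. Partner B carries the HOMO of partner B at -6.3 eV at B3LYP-D3(BJ)/def2-SVP and the LUMO of partner B at 0.7 eV at B3LYP-D3(BJ)/def2-SVP. Which filled orbital faces which empty one across the smaller gap? The gap from the HOMO of partner B to the LUMO of partner A at B3LYP-D3(BJ)/def2-SVP, 4.7 eV, is smaller than the gap from the HOMO of partner A to the LUMO of partner B at B3LYP-D3(BJ)/def2-SVP, 6.7 eV.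

Now the drawing: `C[C:6](C)=[O+:9][O-:1].C1CC(CC[SH:2])C1>>C[C:6](C)([O:9][OH:1])[S:2]CCC1CCC1`. As drawn, from left to right, this step is an addition of the S-H bond of a single thiol molecule across a carbonyl oxide, computed in the gas phase.

Reading the structures, C6 carries two methyl groups and a double bond to O9. O9 bears the formal positive charge and is joined to O1, which bears the formal negative charge. On the other molecule, S2 carries H2 and a two-carbon chain. That chain ends on a four-membered ring. Two bonds must form, C6-S2 and O1-H2, and one must break, S2-H2. C6-O9 drops to a single bond. So H2 travels from S2 to O1, and S2 ends up on C6. Does all of this happen in one event? How far has each bond come at the saddle point? Which partner gives up electrons, and what does the whole thing cost?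

The saddle point has a single imaginary frequency of 350i cm-1, and the path runs in one stage. What is actually moving in that mode? of the stretching of the three forming and breaking bonds in the imaginary mode, O1-H2 makes up 73%. For the other two bonds, of the stretching of the three forming and breaking bonds in the imaginary mode, S2-H2 makes up 17%, and of the stretching of the three forming and breaking bonds in the imaginary mode, C6-S2 makes up 10%.

To judge progress I need one definition: by bond order is meant the Wiberg bond order in the IAO basis, by charge the IAO charge, at B3LYP-D3(BJ)/def2-SVP. The optimised saddle point shows lengths of 2.61 Å for C6-S2 and 1.55 Å for O1-H2 and 1.46 Å for S2-H2 at the transition state. For scale, the ends of the path offer an S2-H2 distance of 1.36 Å at the reactant end of the path, an O1-H2 distance of 0.98 Å at the product end of the path and a C6-S2 distance of 1.88 Å.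

What do the bond orders say at that point? The bond order of C6-S2 at the transition state, 0.27, and that of O1-H2, 0.23, are about the same. The bond being broken stands at an S2-H2 bond order of 0.74 at the transition state, and the old double bond stands at a C6-O9 bond order of 1.37. In terms of progress, C6-S2 has covered 28% of the way to its product bond order, O1-H2 has covered 24% of the way to its product bond order, and S2-H2 has covered 22% of the way to its product bond order. What about the hydrogen's two bonds? At the transition state, O1-H2 and S2-H2 are about equally far along, and along the path O1-H2 and S2-H2 change together. Where does that place the structure on the path? The saddle point is early, and the three forming and breaking bonds have made 25% of their change in bond order on average at the transition state.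

Which way have electrons gone by then? Partner B has given up 0.04 e of charge at the transition state, and partner A has taken up 0.04 e of charge at the transition state.

Now for the cost, where one convention applies: unless something else is named, an energy here is an electronic energy at PBE0-D3(BJ)/def2-SVP on geometries from B3LYP-D3(BJ)/def2-SVP in the gas phase and a barrier is counted from the separated molecules. What does it take to bend each partner into shape? The electronic distortion energy of partner B at B3LYP-D3(BJ)/def2-SVP in the gas phase, 3.4 kcal/mol, is smaller than that of partner A, 10.6 kcal/mol. Against that bending stands an electronic interaction energy of -24.2 kcal/mol between the two distorted partners at the transition state at B3LYP-D3(BJ)/def2-SVP in the gas phase.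

How high is the barrier? The calculation gives a barrier of -10.7 kcal/mol in electronic energy above the separated molecules at PBE0-D3(BJ)/def2-SVP//B3LYP-D3(BJ)/def2-SVP in the gas phase. Next to it stands a barrier of 2.1 kcal/mol in electronic energy above the complex of the two partners at PBE0-D3(BJ)/def2-SVP//B3LYP-D3(BJ)/def2-SVP in the gas phase. Counted from the separated molecules this barrier is negative: the two first bind to a complex 12.8 kcal/mol below them, and the saddle point still lies below where they started. One caution: in a basis of this size each partner borrows the other's basis functions once the two are close, which lowers the complex and the transition state by a few kcal/mol against the separated molecules (basis-set superposition).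

Where does the step end? The product side comes in with a reaction energy of -46.5 kcal/mol in electronic energy between the separate, relaxed molecules of the two sides at PBE0-D3(BJ)/def2-SVP//B3LYP-D3(BJ)/def2-SVP in the gas phase.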